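At the reactant end of the path stand the two molecules on the left of this scheme: `COC(=O)C[C:7]#[N+:1][S-:4].C/[CH:2]=[CH:6]/OC(F)(F)F>>COC(=O)C[C:7]1=[N:1][S:4][C@H:2](C)[C@H:6]1OC(F)(F)F`. The step drawn here, read from left to right, is a 1,3-dipolar cycloaddition of a nitrile sulfide to an alkene.

As somebody who has to make things, I start by reading the drawing atom by atom. The first molecule carries a methyl ester, and a methylene carbon joins the ester group to C7. C7 is triple-bonded to N1, and N1 is bonded to S4, with a formal plus on N1 and a formal minus on S4. The second molecule is a small alkene with a double bond C6-C2. C2 bears a methyl group and one hydrogen, and C6 bears a trifluoromethoxy group and one hydrogen.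

Now across the arrow. Two bonds form, C7-C6 and S4-C2. C6-C2 drops to a single bond. C7-N1 is drawn triple on the left and double on the right, and the drawn formal charges on N1 and S4 are gone. The product holds a five-membered ring of three carbons, one nitrogen and one sulfur. The methyl group stays on C2 and the trifluoromethoxy group stays on C6, and both of these carbons are stereocentres in the drawn product. C7 keeps the methylene carbon that leads to the ester group, and nothing in the ester group changes in the drawing.

Numbers come in from here, and barriers are counted from the complex of the two partners; unless something else is named they are given in electronic energy, in the gas phase, at B3LYP-D3(BJ)/def2-SVP. By bond order is meant the Wiberg bond order in the IAO basis.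

Take C7 and C6, then S4 and C2: how far apart do they stand? At 4% of the stretch of the path in which the bonds change the electronic energy at B3LYP-D3(BJ)/def2-SVP in the gas phase is 9.7 kcal/mol above the complex of the two partners, with C7-C6 at 2.60 Å (bond order 0.05), S4-C2 at 2.95 Å (0.07).

Where does the transition state lie? The transition state lies at 34% of the stretch of the path in which the bonds change. Judged by how far the bond changes have come, the transition state is early. Along the path the bonds change in one stage.

What does the climb to that point cost? The calculation gives a barrier in electronic energy above the complex of the two partners at B3LYP-D3(BJ)/def2-SVP in the gas phase that comes to 15.9 kcal/mol. Beside it stands a barrier in electronic energy above the complex of the two partners at ωB97M-V/def2-TZVP//B3LYP-D3(BJ)/def2-SVP in the gas phase that comes to 19.2 kcal/mol.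

Back to C7-C6 and S4-C2 on the product side of the transition state: what are their lengths and bond orders there, and where is the energy? At 74% of the stretch of the path in which the bonds change the electronic energy at B3LYP-D3(BJ)/def2-SVP in the gas phase is 6.3 kcal/mol below the complex of the two partners, with C7-C6 at 1.66 Å (bond order 0.86), S4-C2 at 2.44 Å (0.73). The point at 74% of that stretch is not the path's end: its energy stands 26.7 kcal/mol above the minimum at the product end of the path. The calculation finds a reaction energy of -33.0 kcal/mol in electronic energy between the minima at the two ends of the path at B3LYP-D3(BJ)/def2-SVP in the gas phase. On the same geometries the more reliable ωB97M-V/def2-TZVP gives this step a reaction energy of -42.0 kcal/mol.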